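`c1ccc(O/[CH:3]=[CH:4]/[O:2][CH2:6][C:9]#[CH:7])cc1>>c1ccc(O[C@@H:3]([CH:7]=[C:9]=[CH2:6])[CH:4]=[O:2])cc1`

`c1ccc(/[CH:3]=[CH:4]/[O:2][CH2:6][C:9]#[CH:7])cc1>>c1ccc([C@H:3]([CH:7]=[C:9]=[CH2:6])[CH:4]=[O:2])cc1`

As drawn, from left to right, either reaction is a propargyl Claisen-type [3,3]-sigmatropic rearrangement to an allene.

One change separates the two structures: the group on C3. The phenoxy member has a phenoxy group there, bound to C3 through its oxygen; the phenyl member has a phenyl group, bound to C3 directly through a ring carbon. The rest of the drawing is identical. Each molecule is a propargyl vinyl ether: O2 links the alkene carbons C3 and C4 to the propargyl chain, with C6 as its methylene carbon, C9 as the inner alkyne carbon and C7 as the terminal one. In both members C3-C7 forms and O2-C6 breaks. C4-O2 rises to a double bond, C6-C9 rises to a double bond, C3-C4 drops to a single bond, and C9-C7 goes from triple to double. The six atoms C3, C4, O2, C6, C9 and C7 form the ring of the transition state. Note for later: the changed group sits directly on an atom that gains a bond. The products are aldehydes: C4 and O2 make up the formyl group on C3, and C7, C9 and C6 make up the allene, attached to C3 through C7. C3 ends up carrying hydrogen, the formyl group, the allene chain and the phenoxy or phenyl group.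

A gap is called only where it is larger than 1.0 kcal/mol; both members' barriers are counted from the reactant at its lowest located minimum; the kind of energy and the level stay the same throughout: electronic energy, at B3LYP-D3(BJ)/def2-SVP; the geometries come from the gas phase for both media.

In the gas phase the calculation gives 24.0 kcal/mol for the phenoxy member and 26.6 kcal/mol for the phenyl member; between the two lies a gap of 2.6 kcal/mol, the phenoxy member being the lower.

The phenoxy member comes to a barrier of 24.4 kcal/mol in a conductor-like polarizable continuum model of toluene, the phenyl member to one of 27.1 kcal/mol, a gap of 2.7 kcal/mol with the phenoxy member as the lower.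

Between the gas phase and the conductor-like model of toluene the two barriers move by +0.4 kcal/mol (the phenoxy member) and +0.5 kcal/mol (the phenyl member); taken as the phenyl member's barrier less the phenoxy member's, the gap is +2.6 kcal/mol in the gas phase and +2.7 kcal/mol in the conductor-like model of toluene, a move of 0.1 kcal/mol.

With 79 pairs of 54 reactions of this class counted, the same change of medium moves a barrier by 0.3 kcal/mol in the median and a pair's gap by 0.2 kcal/mol, sizes without sign; eight of ten gaps move by 0.3 kcal/mol or less; of the 64 pairs whose gap is called in the gas phase, the order is kept in the conductor-like model of toluene by 64, turned round by none and too close to call for none; this pair is among those counted.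

Turning to a further pair of the class, what the gap is in the gas phase serves as the estimate in the conductor-like model of toluene, and 0.3 kcal/mol is what eight of ten keep within; the barriers themselves move somewhat further: 0.3 kcal/mol in the median against 0.2 kcal/mol, less than twice as far; how true the continuum model is lies outside these numbers.

This pair's own move of the gap, 0.1 kcal/mol, lies within the 0.3 kcal/mol of eight in ten; the phenoxy member has the lower barrier in the gas phase and in the conductor-like model of toluene alike: the order holds.

How often such an estimate holds was counted on some computed cases of the class; for further cases it may hold less often.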